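Let us start with what we can draw on the board. We have `O=[C:1]1[O:2][CH2:5][C@H:9]1c1ccccn1`, a four-membered ring made of C1, O2, C5 and C9. C1 carries the carbonyl oxygen and stands between the ring oxygen O2 and C9. C5 is a plain methylene, joined to O2 on one side and to C9 on the other. C9 bears one hydrogen and the pyridyl ring, attached through the ring carbon next to the nitrogen.

Two opposite pairs of ring bonds can go, and that gives us the fork. On one branch we write `O=[C:1]1[O:2][CH2:5][C@H:9]1c1ccccn1>>O=[C:1]=[CH:9]c1ccccn1.[O:2]=[CH2:5]`. Here C9-C5 and O2-C1 break, while C9-C1 rises to a double bond and C5-O2 rises to a double bond. The fragments are the ketene `O=C=Cc1ccccn1` and formaldehyde, `C=O`. On the other branch we write `O=[C:1]1[O:2][CH2:5][C@H:9]1c1ccccn1>>O=[C:1]=[O:2].c1ccc([CH:9]=[CH2:5])nc1`. Now C9-C1 and C5-O2 break, while C9-C5 rises to a double bond and O2-C1 rises to a double bond. The fragments are carbon dioxide, `O=C=O`, and the vinylpyridine `C=Cc1ccccn1`. The same four ring bonds take part on both branches, each one breaking on one branch and gaining order on the other.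

We now write down a forecast made from these structures alone. The forecaster reasoned that carbon dioxide would be an exceptionally stable fragment to release. The forecaster argued that a ketene would be a high-energy cumulated species and that formaldehyde would be no strong sink. It reasoned that the product side of the ketene loss would pull on its barrier much less. The forecaster expected that the loss of carbon dioxide would have the clearly lower barrier. It guessed a definite figure for the gap between the two barriers.

What follows is electronic energy at ωB97M-V/def2-TZVP on geometries from B3LYP-D3(BJ)/def2-SVP in the gas phase wherever nothing else is named, with each barrier counted from the reactant at its lowest located minimum. The blind forecast that the loss of carbon dioxide path would have the lower barrier holds: the barrier in electronic energy above the reactant at its lowest located minimum at ωB97M-V/def2-TZVP//B3LYP-D3(BJ)/def2-SVP in the gas phase on the loss of carbon dioxide path, 41.2 kcal/mol, is lower than that on the loss of a ketene path, 59.0 kcal/mol. The size of the gap comes next. The blind forecast of 8.0 kcal/mol for the gap by which the loss of carbon dioxide path would lie below the other, both barriers taken in electronic energy above the reactant at its lowest located minimum at ωB97M-V/def2-TZVP//B3LYP-D3(BJ)/def2-SVP in the gas phase, came out 9.8 kcal/mol too small.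

With both barriers on the board, the loss of carbon dioxide path is favoured over the loss of a ketene path, of the paths computed, and the barrier in electronic energy above the reactant at its lowest located minimum at ωB97M-V/def2-TZVP//B3LYP-D3(BJ)/def2-SVP in the gas phase of the loss of a ketene path lies 17.8 kcal/mol above that of the loss of carbon dioxide path. Beside these we write a second pair, and the barrier in electronic energy above the reactant at its lowest located minimum at B3LYP-D3(BJ)/def2-SVP in the gas phase on the loss of a ketene path, 50.9 kcal/mol, is higher than that on the loss of carbon dioxide path, 36.6 kcal/mol. Now we look at the two product sides. The reaction energy in electronic energy between the separate, relaxed molecules of the two sides at ωB97M-V/def2-TZVP//B3LYP-D3(BJ)/def2-SVP in the gas phase on the loss of carbon dioxide path, -11.4 kcal/mol, is lower than that on the loss of a ketene path, 33.9 kcal/mol.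

Next we go to the saddle points themselves. Charges are IAO charges and bond orders are Wiberg bond orders in the IAO basis, at B3LYP-D3(BJ)/def2-SVP. Where along each path does the saddle point sit? The transition state is central in both paths. How far have the breaking bonds come? The mean share of their change in bond order that the two breaking bonds have made at the transition state of the loss of carbon dioxide path, 59%, and that at the transition state of the loss of a ketene path, 56%, are about the same. And how evenly do the two breaking bonds move? The synchronicity at the transition state of the loss of carbon dioxide path, 0.88, is larger than that at the transition state of the loss of a ketene path, 0.73. At the transition state of the loss of a ketene path, O2-C1 is less advanced than C9-C5.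

Then we walk around the ring, atom by atom, and read the charges. We begin at C1, which keeps its carbonyl oxygen on both paths. The charge on C1 at the transition state of the loss of carbon dioxide path, 0.61 e, is more positive than that at the transition state of the loss of a ketene path, 0.44 e. Next along the ring stands O2, which parts from C1 on one path and from C5 on the other. The charge on O2 at the transition state of the loss of a ketene path, -0.28 e, is more positive than that at the transition state of the loss of carbon dioxide path, -0.45 e. The atom bearing the pyridyl ring gives us C9 with a charge of -0.28 e at the transition state of the loss of a ketene path, beside C9 with a charge of -0.26 e at the transition state of the loss of carbon dioxide path. That leaves C5, the methylene carbon. The charge on C5 at the transition state of the loss of a ketene path, 0.06 e, is more positive than that at the transition state of the loss of carbon dioxide path, -0.03 e. Does the charge on C5 at the transition state go along with the barrier in this pair? In this pair the lower barrier in electronic energy above the reactant at its lowest located minimum at ωB97M-V/def2-TZVP//B3LYP-D3(BJ)/def2-SVP in the gas phase goes with the more negative charge on C5 at the transition state.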